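What happens to this selenium compound, bond by bond, and how high is the barrier of the step?

Begin with what sits on the reacting atoms in `C[Se@:5](=[O:6])[CH2:1][CH2:8]CC#N>>C[Se:5][OH:6].N#CC[CH:8]=[CH2:1]`. The step drawn here, read from left to right, is a selenoxide syn elimination.

The reactant `C[Se@:5](=[O:6])[CH2:1][CH2:8]CC#N` has selenium, Se5, at its centre, and Se5 carries three groups: a methyl group, the oxygen O6 drawn doubly bonded to it, and the carbon C1 of an open chain. As drawn, Se5 is a stereocentre. C1 is a methylene carbon, bearing two hydrogens besides its bonds to Se5 and to its neighbour C8. C8 is a methylene carbon too: one of its two hydrogens is named H8, and its remaining substituent is a cyanomethyl group. The cyano group stands at the end of the chain, separated from C8 by one methylene carbon, and none of its atoms carries a label. The methyl group on selenium carries none either.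

Now read across the arrow. The H8-C8 bond breaks, and H8 ends up on O6, where the H8-O6 bond forms. The C1-Se5 bond breaks, which parts the chain from selenium. C8-C1 rises to a double bond. Two molecules result. In `C[Se:5][OH:6]`, Se5 keeps its methyl group and now bears O6 as a hydroxyl group, singly bonded. In `[CH2:1]=[CH:8]CC#N`, the new double bond joins C1, now a terminal methylene end, to C8, which bears one hydrogen and the cyanomethyl group.

On geometries from B3LYP-D3(BJ)/def2-SVP throughout: electronic energies in the gas phase, with barriers from the reactant at its lowest located minimum. The barrier of this step: 19.9 kcal/mol at B3LYP-D3(BJ)/def2-SVP; 27.2 kcal/mol at ωB97M-V/def2-TZVP; the move, +7.3 kcal/mol. The 64 steps of its class computed alike show +7.7 kcal/mol in the median for that change, eight of ten between +6.2 kcal/mol and +9.2 kcal/mol: this step lies inside that span. In eight of ten or more of these steps the class's median, added to the barrier at B3LYP-D3(BJ)/def2-SVP, gave the barrier at ωB97M-V/def2-TZVP to within 1.5 kcal/mol: on a next step of the class computed alike allow for that much. For this step too the sum came within the allowance: 27.6 kcal/mol, 0.4 kcal/mol from its barrier at ωB97M-V/def2-TZVP; with nothing added the two barriers lie 7.3 kcal/mol apart; this step is one of the 64 steps counted.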